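Student: Which bonds have to be made and which broken in `c1ccc([C:6]#[N+:8][CH2-:7])cc1.COC(=O)[C:5]#[N:3]>>COC(=O)[C:5]1=[N:3][CH2:7][N:8]=[C:6]1c1ccccc1`, and what does the step come to in numbers?

Tutor: The two bonds to make are C6-C5 and C7-N3, and C5-N3 drops to a double bond. As drawn, from left to right, this step is a 1,3-dipolar cycloaddition of a nitrile ylide to a cyano group.

The nitrile ylide, `c1ccc([C:6]#[N+:8][CH2-:7])cc1`, carries its formal positive charge on N8 and its formal negative charge on C7, the methylene end. C6, the other end of its three-atom chain, bears a phenyl ring. The second molecule, `COC(=O)[C:5]#[N:3]`, is methyl cyanoformate: the ester group stands on C5, the carbon of its cyano group, and N3 carries no substituent.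

The product, `COC(=O)[C:5]1=[N:3][CH2:7][N:8]=[C:6]1c1ccccc1`, is one molecule with a five-membered ring. C6-C5 is a new bond between the carbon bearing the phenyl ring and the carbon bearing the ester group, two atoms that began in separate molecules. C7-N3, the other new bond, links the methylene carbon to the nitrogen of the former cyano group. The triple bond of the ylide appears as a double bond in the ring, with N8 now uncharged and C7 a plain methylene group. Each of C5 and C6 ends as a ring carbon with one double bond to nitrogen and one substituent outside the ring.

The geometries, the harmonic frequencies and the energies all come from one level, B3LYP-D3(BJ)/def2-SVP in the gas phase; throughout this class two molecules become one; both reaction energies are differences between the separate, relaxed molecules of the two sides, product side less reactant side; 298.15 K, every species an ideal gas at 1 atm. For this step the calculation gives a reaction energy of -65.3 kcal/mol in electronic energy and of -46.3 kcal/mol in free energy: its correction is +19.0 kcal/mol. By itself the entropy term is +15.3 kcal/mol: of two molecules' translation and rotation only one molecule's is left in the product; zero-point energy and thermal enthalpy make up the other +3.7 kcal/mol of the correction. Taking every class together, over 22,021 computed steps in which two molecules become one, none larger than 28 non-hydrogen atoms, +18.1 kcal/mol is the median correction, and from +16.1 kcal/mol to +19.7 kcal/mol lie four in five; a step of an unknown class can go by this: add 18.1 kcal/mol to its electronic reaction energy, give or take 2.0 kcal/mol. That margin comes from the classes counted, most of them cycloadditions, and does not hold for every class: many steps that join two molecules add only about 15 kcal/mol. Counting this class alone, 39 steps give a median correction of +18.8 kcal/mol, four in five between +18.3 kcal/mol and +19.8 kcal/mol; the step told here stands inside that range. To estimate the reaction energy in free energy of a further step of this class, add 18.8 kcal/mol to its electronic reaction energy and allow 1.0 kcal/mol, as far as that range reaches from the median; a margin here is on the correction alone, not on the reaction energy's own accuracy. On this step, by the count of molecules alone, -65.3 kcal/mol plus 18.1 kcal/mol gives -47.2 kcal/mol, 0.9 kcal/mol from the computed -46.3 kcal/mol: inside the count's margin of 2.0 kcal/mol. With the class's median instead, -65.3 kcal/mol plus 18.8 kcal/mol makes -46.5 kcal/mol, 0.2 kcal/mol away from the computed -46.3 kcal/mol, inside the class's margin of 1.0 kcal/mol; here the class's rule comes nearer.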